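The bonds to make and break stand in `C[C:7](=O)[O:6]/[C:1](C)=[CH:8]\[C:2](c1ccc(F)cc1)=[O:4]>>C[C:7](=O)[O:4]/[C:2](c1ccc(F)cc1)=[CH:8]\[C:1](C)=[O:6]`. O4-C7 forms and O6-C7 breaks. These are the only two bonds that appear or vanish, and both of them end at C7, the carbonyl carbon of the acetyl group. That group stands on O6 in the reactant and on O4 in the product.

What has to happen to the atoms between the two oxygens? They make up a chain of five: O6, C1, C8, C2, O4. In the reactant, C1 carries a methyl group and is double-bonded to C8, and C8 bears a single hydrogen. C2 carries the para-fluorophenyl group and is the carbonyl carbon of a ketone, with O4 as its oxygen. The double bonds of the chain have to change places. C2-C8 rises to a double bond and C1-O6 rises to a double bond, while O4-C2 drops to a single bond and C8-C1 drops to a single bond.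

What kind of molecule comes out? The product is again an enol acetate. Now C2 is the enol carbon, still bearing the aryl group, and C1 is the carbonyl carbon of a methyl ketone.

How are the ends of the chain placed as drawn? In the reactant, O6 and C2 are drawn on one side of the double bond between C1 and C8. In the product, O4 and C1 are drawn on one side of the double bond between C2 and C8.

What stays untouched? The methyl group of the acetyl unit, its unlabelled carbonyl oxygen, the methyl group on C1, the hydrogen on C8 and the six-membered aryl ring with its fluorine all keep their bonds as drawn. Both structures are neutral, with no formal charge on any atom.

Energies are electronic, at B3LYP-D3(BJ)/def2-SVP; the barrier is counted from the minimum at the reactant end of the path; each number in a solvent rests on single points at the gas-phase geometries and is set against the gas phase; 0.5 kcal/mol or less counts as about the same.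

The calculation finds a barrier of 12.0 kcal/mol in the gas phase for this transfer of the acetyl group from O6 to O4.

The conductor-like model raises the barrier by 0.3 kcal/mol in acetonitrile and raises it by 0.2 kcal/mol in toluene: both count as about the same as in the gas phase.

SMD lowers the barrier by 0.1 kcal/mol in acetonitrile and lowers it by 0.3 kcal/mol in toluene: both count as about the same as in the gas phase.

For each solvent the two continuum models, the conductor-like one and SMD, give barriers within 0.5 kcal/mol of each other.

The charges are IAO charges.

The labelled atoms as drawn are the chain O6, C1, C8, C2, O4 and the acetyl carbon C7, and at them O4-C7 forms, O6-C7 breaks, C2-C8 and C1-O6 rise to double bonds, and O4-C2 and C8-C1 drop to single bonds.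

At the transition state the labelled atoms bear 0.13 e more charge, signs aside, than at the reactant end of the path.

In every 100 steps computed alike whose labelled atoms bear over 0.10 e more charge, signs aside, at the transition state, acetonitrile in the conductor-like model lowers the barrier in 62, raises it in 17 and leaves it about the same in 21: this step belongs to the 21 with about the same barrier; in SMD acetonitrile leaves this step's barrier about the same.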